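`CCC(=O)[C:1]1=[CH:7][O:9][C:2]1(C)C>>CCC(=O)[C:1]([CH:7]=[O:9])=[C:2](C)C`

`COc1ccc([C:1]2=[CH:7][O:9][C:2]2(C)C)cc1>>COc1ccc([C:1]([CH:7]=[O:9])=[C:2](C)C)cc1`

The two reactions drawn here belong to one class: read from left to right, each is a four-electron ring opening of a 2H-oxete.

Both reactants are built on the same four-membered ring of one oxygen and three carbons, with one carbon-carbon double bond in it. Around the ring, C1 is double-bonded to C7, C7 carries a hydrogen and is joined to O9, O9 is joined to C2, and C2 carries two methyl groups and is joined to C1. In both reactions O9-C2 breaks and the ring opens; no bond forms between atoms that were apart. C7-C1 drops to a single bond. O9-C7 rises to a double bond, and C1-C2 rises to a double bond. Each product is an open chain in which C1 carries a formyl group, made up of C7 and O9, and is double-bonded to C2, which keeps its two methyl groups. The one group that is changed stands on C1. In the propanoyl member it is a propanoyl group, joined to C1 through its carbonyl carbon. In the 4-methoxyphenyl member it is a 4-methoxyphenyl group, joined to C1 through a ring carbon, with the methoxy group para to that carbon. C1 is no end of the breaking bond: it is the neighbour of C2, and it is an atom of both C7-C1 and C1-C2.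

The kind of energy and the medium stay the same throughout: electronic energy, in the gas phase; each structure is the one optimised at B3LYP-D3(BJ)/def2-SVP, whatever the level of its energy; the zero of both barriers is the reactant at its lowest located minimum; two barriers that lie 1.0 kcal/mol or less apart count as too close to call.

At B3LYP-D3(BJ)/def2-SVP the calculation gives 19.7 kcal/mol for the propanoyl member and 24.9 kcal/mol for the 4-methoxyphenyl member: the propanoyl member has the lower barrier, by 5.2 kcal/mol.

For the propanoyl member the barrier at B3LYP-D3(BJ)/def2-TZVP is 18.2 kcal/mol, for the 4-methoxyphenyl member it is 23.1 kcal/mol: the propanoyl member has the lower barrier, by 4.9 kcal/mol.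

Between B3LYP-D3(BJ)/def2-SVP and B3LYP-D3(BJ)/def2-TZVP the two barriers move by -1.5 kcal/mol (the propanoyl member) and -1.8 kcal/mol (the 4-methoxyphenyl member); the gap, the 4-methoxyphenyl member's barrier less the propanoyl member's, goes from +5.2 kcal/mol to +4.9 kcal/mol: a move of 0.3 kcal/mol.

Across 368 counted pairs of 264 reactions in this class, a single barrier moves by a median of 1.8 kcal/mol, the gap of a pair by a median of 0.3 kcal/mol, signs left aside; eight of ten gaps stay within 0.6 kcal/mol; the order that is called at B3LYP-D3(BJ)/def2-SVP, in 296 pairs, stands at B3LYP-D3(BJ)/def2-TZVP in 291, is turned round in none and is too close to call in 5; this pair is among those counted.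

With a further pair of the class in view, the estimate of the gap at B3LYP-D3(BJ)/def2-TZVP is the gap at B3LYP-D3(BJ)/def2-SVP, to within 0.6 kcal/mol in eight cases of ten; a barrier by itself moves by 1.8 kcal/mol in the median, at least twice as far as a gap (0.3 kcal/mol); none of these numbers says how accurate either level is.

For this pair the gap's move is 0.3 kcal/mol: within the 0.6 kcal/mol that covers eight cases of ten; and the order stands: the lower barrier is the propanoyl member's at B3LYP-D3(BJ)/def2-SVP and at B3LYP-D3(BJ)/def2-TZVP.

How often such an estimate holds was counted on some computed cases of the class; for further cases it may hold less often.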